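`O=[S@:4]1[CH2:5][CH:2]=[CH:1][C@H:9](c2ccc(F)cc2)[O:8]1>>O=[S:4]=[O:8].Fc1ccc(/[CH:9]=[CH:1]/[CH:2]=[CH2:5])cc1`

`O=[N+]([O-])c1cccc([C@H:9]2[CH:1]=[CH:2][CH2:5][S@:4](=O)[O:8]2)c1>>O=[N+]([O-])c1cccc(/[CH:9]=[CH:1]/[CH:2]=[CH2:5])c1.O=[S:4]=[O:8]`

Read from left to right, both reactions drawn here are of one class: each is a retro-hetero-Diels-Alder loss of sulfur dioxide from a sultine to a diene.

The single change between the two structures is the aryl group on C9: the 4-fluorophenyl member carries a 4-fluorophenyl group there, and the 3-nitrophenyl member carries a 3-nitrophenyl group. Each sultine is a six-membered ring of S4, C5, C2, C1, C9 and O8. C5 is a methylene carbon between S4 and C2, a carbon-carbon double bond joins C2 and C1, and O8 links C9 to S4. A further oxygen, doubly bonded to S4, stands outside the ring.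

In both members, C5-S4 and C9-O8 break, and no bond joins two atoms that were unbonded in the sultine. C5-C2 rises to a double bond, C1-C9 rises to a double bond, C2-C1 drops to a single bond, and O8-S4 rises to a double bond.

The changed group sits directly on C9, an atom whose bond to O8 breaks. Within that group, the fluorine of the 4-fluorophenyl member stands para to the ring carbon bonded to C9, and the nitro group of the 3-nitrophenyl member stands meta to that carbon. Both substituents are further off from the reacting atoms than the aryl ring that bears them.

The products of each member are sulfur dioxide, built from S4, O8 and the oxygen outside the ring, and a diene with the chain C5, C2, C1, C9. C5 is the methylene end of that diene, and C9 at the other end bears the aryl group.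

A barrier means, for both members, the height above the reactant at its lowest located minimum; a gap is called only where it is larger than 1.0 kcal/mol; electronic energy and the level B3LYP-D3(BJ)/def2-SVP apply to every barrier here; each structure is the one optimised in the gas phase, with the solvent model added by a single-point calculation.

In the gas phase the calculation gives 15.2 kcal/mol for the 4-fluorophenyl member and 15.9 kcal/mol for the 3-nitrophenyl member: 0.7 kcal/mol apart, and so too close to call.

In a conductor-like polarizable continuum model of acetonitrile one finds a barrier of 14.6 kcal/mol for the 4-fluorophenyl member and of 15.9 kcal/mol for the 3-nitrophenyl member, a gap of 1.3 kcal/mol with the 4-fluorophenyl member as the lower.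

Going from the gas phase to the conductor-like model of acetonitrile, the barrier of the 4-fluorophenyl member moves by -0.6 kcal/mol, that of the 3-nitrophenyl member by 0.0 kcal/mol: the gap (the 3-nitrophenyl member's barrier less the 4-fluorophenyl member's) goes from +0.7 kcal/mol to +1.3 kcal/mol and so moves by 0.6 kcal/mol.

Among 289 counted pairs that 249 reactions of the class form, a barrier's move has a median size of 0.5 kcal/mol, a gap's move one of 0.4 kcal/mol, and eight of ten gaps move by no more than 0.9 kcal/mol; of the 148 pairs whose gap is called in the gas phase, the order in the conductor-like model of acetonitrile is the same in 124, the reverse in none and too close to call in 24; this pair is among those counted.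

As for a further pair of this class, carry the gap over from the gas phase to the conductor-like model of acetonitrile unchanged and allow 0.9 kcal/mol, which covers eight cases of ten; a single barrier moves further, though by less than twice as much: 0.5 kcal/mol in the median against 0.4 kcal/mol; how true the continuum model is lies outside these numbers.

This pair's gap moves by 0.6 kcal/mol, within the allowance of 0.9 kcal/mol; the order of the two is too close to call in the gas phase and called in the conductor-like model of acetonitrile, with the 4-fluorophenyl member the lower.

How often such an estimate holds was counted on some computed cases of the class; for further cases it may hold less often.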